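How high is the barrier for this step? We put the drawing on the board and read it atom by atom. `[Au+:5]<-1(<-[CH:3]#[C:4]1CN[C:6](=[O:1])c1sc(-c2ccc(cc2)C)cc1)<-[C:2]1N(c2c(cc(cc2C)C)C)CCN1c1c(cc(cc1C)C)C>>[Au:5](/[CH:3]=[C:4]1/[O:1][C:6](c2sc(-c3ccc(C)cc3)cc2)=[NH+]C1)<-[C:2]1N(c2c(C)cc(C)cc2C)CCN1c1c(C)cc(C)cc1C`. The step is the attack of an amide oxygen on an alkyne bound to gold. On the left, Au5 holds the alkyne carbons C3 and C4 side-on, with a hydrogen on C3 and a methylene group on C4 that leads through an amide nitrogen to C6. The source of both energies and geometries is OrbMol v2, a neural network potential. C6 carries O1 and a thiophene ring, and that ring bears a tolyl group. The ligands of Au5 at the start include a dimesityl imidazolidinylidene carbene. The system is a cation with one charge, taken without a counterion. By the drawing, C4-O1 forms while Au5-C4 breaks. On the right, C4, O1, C6, the nitrogen and the methylene carbon make a five-membered ring, the ring nitrogen carries a hydrogen and a positive charge, and C3 stays on Au5 as a vinyl carbon. The thiophene stays attached to C6 from end to end, and C2 stays on Au5.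

How far along is each bond at the transition state? At the transition state C4-O1 is 2.08 Å, in the product form 1.46 Å. At the saddle point Au5-C4 is 2.60 Å; it is 2.25 Å in the reactant form and 2.93 Å in the product form. And what happens on C3, the carbon that Au5 keeps? Au5-C3 is 2.21 Å in the reactant form, 2.10 Å in the transition state and 2.04 Å in the product form. In the reactant form the angle Au5-C3-C4 is 76°, at the saddle point 99°, in the product form 120°. Do the alkyne and the amide carbonyl feel the attack? C3-C4 passes from 1.22 Å in the reactant form to 1.25 Å at the saddle point and to 1.31 Å in the product form. O1-C6 is 1.22 Å in the reactant form, 1.24 Å at the saddle point and 1.30 Å in the product form.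

OrbMol v2 was fitted to ωB97M-V/def2-TZVPD, and a small network trained at that level on similar steps corrected its electronic energies. We turn now to the energies. Barriers are counted from the starting form, as gas-phase electronic energy, unless said otherwise. This step has an activation barrier of 11.1 kcal/mol in electronic energy. A single initial conformer lies behind the barrier. Counted from the start, the final form is 5.5 kcal/mol lower in electronic energy, which leaves a barrier of 16.6 kcal/mol in electronic energy for the way back. We also write down a free energy barrier of 10.3 kcal/mol at 298 K and one atmosphere (low modes treated after Grimme). The thermal terms were taken from the uncorrected potential. In free energy at 298 K, the end minus the start is -5.3 kcal/mol. The remaining steps of the cycle were not computed.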